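`c1cc([N+:2]([BH3-:3])=[CH2:7])co1>>c1cc([N:2]([BH2:3])[CH3:7])co1`

`COc1ccc([N+:2]([BH3-:3])=[CH2:7])cc1>>COc1ccc([N:2]([BH2:3])[CH3:7])cc1`

The two reactions drawn here belong to one class: read from left to right, each is a hydride shift from boron to carbon in the Lewis adduct of a borane and an imine.

The working part of the molecule is the same in both reactions. N2 is bonded to a boron, B3, and is double-bonded to a methylene carbon, C7. B3 carries three hydrogens, and H3 is the one that moves. As drawn, N2 has a formal plus charge and B3 a formal minus charge. In both the 3-furyl member and the 4-methoxyphenyl member, the B3-H3 bond breaks and the H3-C7 bond forms. The C7-N2 bond drops to a single bond.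

The one change is the ring on N2, attached directly to that reacting atom. The 3-furyl member has a five-membered furan ring of four carbons and one oxygen, with N2 on a ring carbon that has no bond to the oxygen. The 4-methoxyphenyl member has a six-carbon benzene ring with a methoxy group on the ring carbon opposite the one that holds N2. Neither ring has a bond that forms or breaks.

Each product is a neutral amine nitrogen with three single bonds: to its ring, to a methyl group built on C7, and to B3, which keeps two hydrogens.

The geometries come from B3LYP-D3(BJ)/def2-SVP for both kinds of energy, the harmonic frequencies from the same level; two barriers that lie 1.0 kcal/mol or less apart count as too close to call; for either member a barrier is the height above the reactant at its lowest located minimum; the level B3LYP-D3(BJ)/def2-SVP and the gas phase hold for every barrier here; for the free energies every molecule counts as an ideal gas at 1 atm and 298.15 K.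

The barriers in electronic energy are 29.0 kcal/mol for the 3-furyl member and 28.0 kcal/mol for the 4-methoxyphenyl member: the two lie 1.0 kcal/mol apart, too close to call.

The 3-furyl member's barrier stands at 27.7 kcal/mol and the 4-methoxyphenyl member's at 26.5 kcal/mol in free energy; the gap is 1.2 kcal/mol, and the lower barrier is the 4-methoxyphenyl member's.

With the change of the kind of energy the 3-furyl member's barrier moves by -1.3 kcal/mol and the 4-methoxyphenyl member's by -1.5 kcal/mol; with its sign, as the 4-methoxyphenyl member's barrier less the 3-furyl member's, the gap reads -1.0 kcal/mol and then -1.2 kcal/mol: a move of 0.2 kcal/mol.

Over 115 counted pairs, made of 80 reactions of this class, a gap moves by 0.6 kcal/mol in the median where a barrier moves by 0.7 kcal/mol (sizes alone), and by 1.3 kcal/mol or less in eight pairs of ten; of the 75 pairs whose gap is called in electronic energy, the order is kept in free energy by 66, turned round by none and too close to call for 9; this pair is among those counted.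

If a further pair of this class is in question, the gap in electronic energy stands for the gap in free energy, give or take 1.3 kcal/mol in eight cases of ten; a barrier by itself moves by 0.7 kcal/mol in the median, more than a gap (0.6 kcal/mol) but less than twice as far; these numbers leave aside how near the harmonic treatment comes to the truth.

For this pair the gap's move is 0.2 kcal/mol: within the 1.3 kcal/mol of eight in ten; too close to call in electronic energy, the pair's order is called in free energy: the 4-methoxyphenyl member has the lower barrier.

How often such an estimate holds was counted on some computed cases of the class; for further cases it may hold less often.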